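`c1csc([C:3]#[N+:9][O-:5])c1.F[CH:4]=[CH2:6]`

Two bonds have to be made here, C3-C4 and O5-C6, and you can read both straight off the reaction as drawn: `c1csc([C:3]#[N+:9][O-:5])c1.F[CH:4]=[CH2:6]>>F[C@H:4]1[C:3](c2cccs2)=[N:9][O:5][CH2:6]1`.

Take the left side atom by atom. In `c1csc([C:3]#[N+:9][O-:5])c1` you have a thiophene ring carrying C3. C3 is joined to N9 by a triple bond, N9 carries the formal plus charge, and O5, bound to N9, carries the formal minus charge. In `F[CH:4]=[CH2:6]` you have two carbons joined by a double bond: C4 bears the fluorine and C6 is the methylene end.

Now the right side. In `F[C@H:4]1[C:3](c2cccs2)=[N:9][O:5][CH2:6]1` the atoms C3, N9, O5, C6 and C4 stand in a ring of five atoms. Walk round it with me: C3 is joined to N9 by a double bond, and single bonds link N9 to O5, O5 to C6, C6 to C4 and C4 back to C3. The thiophene ring stays on C3, the fluorine stays on C4, and the formal charges are gone. O5 ends up bound to C6 and C3 to C4, so the carbon with the fluorine stands next to C3 in the ring and the methylene end stands next to O5. Two drawn changes stand beside the new bonds: C4-C6 drops to a single bond, and C3-N9 goes from triple to double.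

The step drawn here, read from left to right, is a 1,3-dipolar cycloaddition of a nitrile oxide to an alkene. The path runs in one stage.

You need two conventions for what comes next. Unless something else is named, barriers are counted from the complex of the two partners and given in electronic energy, in the gas phase, at B3LYP-D3(BJ)/def2-SVP. By bond order is meant the Wiberg bond order in the IAO basis.

Now walk the path from the reactant end, and keep your eyes on two pairs of atoms, the pair C3 and C4 and the pair O5 and C6. 4% of the way along the stretch of the path in which the bonds change, the electronic energy at B3LYP-D3(BJ)/def2-SVP in the gas phase lies 11.3 kcal/mol above the complex of the two partners; C3-C4 measures 2.49 Å (bond order 0.07), O5-C6 measures 2.54 Å (0.06).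

Where does the transition state lie? The transition state lies at 34% of the stretch of the path in which the bonds change. And how high does it stand? You get a 17.9 kcal/mol barrier at B3LYP-D3(BJ)/def2-SVP in the gas phase, in electronic energy, above the complex of the two partners. Beside it stands a 19.8 kcal/mol barrier at ωB97M-V/def2-TZVP//B3LYP-D3(BJ)/def2-SVP in the gas phase, in electronic energy, above the complex of the two partners.

How far have the two forming bonds come there? The two forming bonds have made 30% of their change in bond order at the transition state, on average: by that measure (under 40% early, over 60% late) it is early; where it lies on the way, in per cent of the stretch, is another measure.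

What are the lengths of C3-C4 and O5-C6 at that point? 34% of the way along the stretch of the path in which the bonds change, the electronic energy at B3LYP-D3(BJ)/def2-SVP in the gas phase lies 17.9 kcal/mol above the complex of the two partners; C3-C4 measures 2.15 Å (bond order 0.32), O5-C6 measures 2.29 Å (0.25).

The point at 34% of that stretch is not the path's end: its energy stands 53.0 kcal/mol above the minimum at the product end of the path. The calculation gives a reaction energy of -35.1 kcal/mol at B3LYP-D3(BJ)/def2-SVP in the gas phase, in electronic energy, between the minima at the two ends of the path. On the same geometries the more reliable ωB97M-V/def2-TZVP gives this step a reaction energy of -44.9 kcal/mol.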